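`C[C:6]1=[C:9](c2c(F)c(F)c(F)c(F)c2F)[CH2:5][S:1](=O)(=O)[CH2:4]1`

C5-S1 and C4-S1 are the two bonds that have to break in `C[C:6]1=[C:9](c2c(F)c(F)c(F)c(F)c2F)[CH2:5][S:1](=O)(=O)[CH2:4]1>>C[C:6]([C:9](c1c(F)c(F)c(F)c(F)c1F)=[CH2:5])=[CH2:4].O=[S:1]=O`, and no bond forms between atoms that were apart.

The step drawn here, read from left to right, is a cheletropic loss of sulfur dioxide from a 3-sulfolene to a diene.

What is the reactant? `C[C:6]1=[C:9](c2c(F)c(F)c(F)c(F)c2F)[CH2:5][S:1](=O)(=O)[CH2:4]1` is a five-membered ring of S1, C5, C9, C6 and C4. S1 carries two oxygens, each drawn with a double bond, and it links the two methylene carbons C5 and C4. The one carbon-carbon double bond of this ring joins C9 and C6.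

What sits at the reacting atoms? C9 bears a pentafluorophenyl ring, attached through the one ring carbon that has no fluorine; each of the other five ring carbons carries a fluorine. C6 bears a methyl group. C5 and C4 each bear two hydrogens.

What distinguishes C5 from C4? C5 is bonded to the carbon with the pentafluorophenyl ring, and C4 is bonded to the carbon with the methyl group.

What happens in the carbon skeleton? As C5-S1 and C4-S1 break, C5-C9 rises to a double bond, C6-C4 rises to a double bond, and C9-C6 drops to a single bond.

What comes out? S1 leaves with its two oxygens as `O=S=O`. The other product is the open-chain diene `[CH2:4]=[C:6](C)[C:9](=[CH2:5])c1c(F)c(F)c(F)c(F)c1F`, in which C5 and C4 are terminal methylene ends.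

The geometries come from B3LYP-D3(BJ)/def2-SVP; the barriers, electronic energies in the gas phase, count from the reactant at its lowest located minimum.

-0.5 kcal/mol: by so much this step's barrier moves from B3LYP/def2-SVP, 23.1 kcal/mol, to B3LYP-D3(BJ)/def2-SVP, 22.6 kcal/mol.

Over 477 steps of the class, computed alike, that change has a median of 0.0 kcal/mol; its middle eight tenths run from -1.0 kcal/mol to +1.1 kcal/mol: this step lies inside that span.

A small median move, 0.0 kcal/mol: on a next step of this class computed alike allow for 1.1 kcal/mol around the barrier at B3LYP/def2-SVP with the median added: so near the sum came to the barrier at B3LYP-D3(BJ)/def2-SVP in eight of ten or more of these steps.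

On this step itself 23.1 kcal/mol with the median added gives 23.1 kcal/mol, 0.5 kcal/mol from the 22.6 kcal/mol at B3LYP-D3(BJ)/def2-SVP: within that allowance. This step's barrier is better taken from ωB97M-V/def2-TZVP, which on the same geometries gives 36.9 kcal/mol.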